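Take the reactant end of the path, before any bond has started to change. The reaction as drawn is `COC(=O)[C:3](C#N)=[N+:4]=[N-:9].CC[C:2]#[CH:8]>>CC[C:2]1=[CH:8][C@@:3](C#N)(C(=O)OC)[N:4]=[N:9]1`. As drawn, from left to right, this step is a 1,3-dipolar cycloaddition of a diazo compound to an alkyne.

The diazo compound, `COC(=O)[C:3](C#N)=[N+:4]=[N-:9]`, holds three of the reacting atoms in one chain. C3 is doubly bonded to N4, which bears a formal positive charge, and N4 is doubly bonded to the terminal N9, which bears a formal negative charge. C3 also carries two other groups, a cyano group and a methyl ester attached through its carbonyl carbon, and it bears no hydrogen. The other molecule, `CC[C:2]#[CH:8]`, is a terminal alkyne. A triple bond joins C8, which carries one hydrogen, to C2, which carries an ethyl group.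

Two bonds form between the molecules. C3-C8 joins the substituted carbon of the diazo compound to the hydrogen-bearing end of the alkyne, and N9-C2 joins the terminal nitrogen to the ethyl-bearing carbon. No bond is drawn as breaking. C3-N4 drops to a single bond, and C8-C2 drops to a double bond. The link between N4 and N9 is drawn double in the diazo compound and double in the product, and the product shows neither of the formal charges on those two nitrogens.

Seen from C3, the step replaces a double bond to N4 with a single bond to N4 and a new bond to C8. Seen from C2, a triple bond to C8 becomes a double bond, and a new bond to N9 appears. In the product, `CC[C:2]1=[CH:8][C@@:3](C#N)(C(=O)OC)[N:4]=[N:9]1`, the atoms C2, C8, C3, N4 and N9 are closed into a ring. C3 is now a quaternary stereocentre that bears the cyano group, the ester group, C8 and N4. C8 still carries its hydrogen, and C2 still carries its ethyl group. None of the bonds within the ester, cyano or ethyl groups stands among those that change. At the saddle point the reacting atoms form a ring of five atoms, with the ester's carbonyl group turned s-trans to the C3-N4 bond.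

Counted from the complex of the two partners, the energies are electronic, at B3LYP-D3(BJ)/def2-SVP in the gas phase; how far a bond has come is measured by the share made of its change in Wiberg bond order from end to end of the path. This step's barrier is 22.8 kcal/mol and its reaction energy -33.9 kcal/mol. At the saddle point C3-C8 measures 2.23 Å (bond order 0.29) and N9-C2 measures 2.17 Å (bond order 0.31). There the two forming bonds have come 30% of their way on the mean; in its class, 233 steps computed alike, the median is 27% and eight of ten lie between 23% and 30%: this step lies at the upper edge of that span, within a point of its end. Cut in two at their median reaction energy, -44.0 kcal/mol, these steps part so: the more downhill half has its saddle points at a median of 25%, the other half at 28%: in this class the bonds have come less far at the saddle points of the more downhill steps; this step is of the less downhill half. Its class beside two others computed alike, in the order of their median reaction energies; each gives that median and the median of how far the bonds have come at the saddle points: this step's own class, 233 steps: -44.0 kcal/mol, 27%; 43 steps of the kind a 4 pi electrocyclic ring closure of a pentadienyl cation: -19.5 kcal/mol, 29%; 409 steps of the kind a retro-hetero-Diels-Alder loss of carbon dioxide from a 3,6-dihydro-2-pyranone to a diene: -0.4 kcal/mol, 53%. A next step of this step's class has 4 points to allow for around the class's median: eight of ten or more of its steps keep within that; less far the more downhill that next step is.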